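The ring of atoms in which the bonds change, six of them at the saddle point, is assembled from two molecules: `CC(=O)O/[CH:9]=[CH:1]\[CH:3]=[CH2:2].N#C[C:7]#[CH:6]>>CC(=O)O[C@@H:9]1[CH:1]=[CH:3][CH2:2][C:7](C#N)=[CH:6]1`. As drawn, from left to right, this step is a Diels-Alder reaction with an alkyne as the dienophile.

What does the diene bring? The diene is `[CH2:2]=[CH:3]/[CH:1]=[CH:9]\OC(C)=O`, a chain of four carbons in the order C9, C1, C3, C2. C1-C9 and C2-C3 are its double bonds, and C3-C1 is the single bond between them. C9 bears an acetoxy group through its oxygen, and one hydrogen. C1 and C3 bear one hydrogen each, and C2 is a methylene end. Across C1-C9, as drawn, the acetoxy oxygen and C3 stand on the same side.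

What does the dienophile bring? The dienophile is `[CH:6]#[C:7]C#N`, cyanoacetylene. Its triple bond is C7-C6. C7 bears the cyano group, and C6 bears one hydrogen.

Which atoms are joined? Two bonds form, C2-C7 and C9-C6. The methylene end of the diene bonds to the carbon with the cyano group, and the carbon with the acetoxy group bonds to the carbon with the hydrogen.

Which bonds change their order? C3-C1 rises to a double bond. C2-C3 and C1-C9 each drop to a single bond. C7-C6 drops from a triple to a double bond.

What is new in the product? The product `CC(=O)O[C@@H:9]1[CH:1]=[CH:3][CH2:2][C:7](C#N)=[CH:6]1` has a new six-membered carbon ring, and its two double bonds are C3-C1 and C7-C6. C9 is now a stereocentre, drawn as one enantiomer, and C2 is a methylene group of the ring.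

In this class two molecules meet at the saddle point; level, geometries and harmonic frequencies: B3LYP-D3(BJ)/def2-SVP, gas phase; both barriers count from the separated molecules. Zero-point energy is what a molecule's vibrations keep at absolute zero; a barrier takes in its change from starting point to saddle point. 16.7 kcal/mol in electronic energy, 17.8 kcal/mol with zero-point energy: a correction of +1.1 kcal/mol. In the 78 reactions counted for this class the median correction is +1.0 kcal/mol, four in five from +0.6 kcal/mol to +1.2 kcal/mol. For a further reaction of the class: its electronic barrier plus 1.0 kcal/mol, margin 0.4 kcal/mol: enough in at least four of five counted reactions. Here: 16.7 kcal/mol plus 1.0 kcal/mol makes 17.7 kcal/mol, against 17.8 kcal/mol computed: 0.1 kcal/mol apart, inside the margin.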